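Question: how high is the barrier, how long are the two new bonds at the saddle point, and where along the path does the transition state lie, when an azide adds across the double bond of an acrylic ester?

A forecaster was shown the structures, the list of bonds that change, the method and the medium, and no computed number. The reaction is `N#CC[N:3]=[N+:8]=[N-:7].COC(=O)[CH:1]=[CH2:6]>>COC(=O)[C@H:1]1[N:7]=[N:8][N:3](CC#N)[CH2:6]1`. To fix names: partner A is `N#CC[N:3]=[N+:8]=[N-:7]`, which bears N3, N7 and N8, and partner B is `[CH2:6]=[CH:1]C(=O)OC`, which bears C1 and C6. In the drawn structures N3 carries the cyanomethyl group, N8 is the middle nitrogen and N7 the terminal one. C1 carries the methyl ester group and C6 is the methylene end of the alkene. N3-C6 forms and N7-C1 forms, and a ring of five atoms, made up of N3, N8, N7, C1 and C6, is closed in the product `COC(=O)[C@@H:1]1[CH2:6][N:3](CC#N)[N:8]=[N:7]1`. C6-C1 and N3-N8 each drop to a single bond. The path treated is the one with the ester carbonyl group s-cis to the reacting C6-C1 double bond.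

The forecaster reasoned that the ester group would leave C6 as the end of the alkene most open to attack. It thought that the cyanomethyl group would pull density away from N3, and mistook that for a reason why this end of the azide should engage C6 readily, when such a pull in fact makes N3 a weaker nucleophile. The forecaster therefore expected N3-C6 to be the tighter of the two contacts at the saddle point, and it expected N7-C1 to trail at the carbon that bears the ester group. The difference between the two lengths should be moderate, since the forecaster pictured no strong push-pull pairing in this orientation. For the barrier, the forecaster argued that azides should add slowly to alkenes of this kind, and that an electronically mismatched orientation would add something on top, though it was mistaken to call this orientation mismatched, since joining the nucleophilic N3 to the electrophilic C6 is the matched pairing. It reasoned that counting from a bound complex of the two molecules would raise the figure further. The forecaster pictured both new bonds as still stretched and the ring as not yet closed, and it guessed a central transition state.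

Now the geometry. The optimised saddle point has an N3-C6 distance of 2.08 Å at the transition state, against an N3-C6 distance of 1.46 Å at the product end of the path. On this contact, the blind forecast of 2.15 Å for N3-C6 at the transition state was 0.07 Å too long, which counts as a hit. The other contact shows an N7-C1 distance of 2.26 Å, and the finished ring has an N7-C1 distance of 1.50 Å at the product end of the path. The blind forecast of 2.38 Å for N7-C1 at the transition state was 0.12 Å too long, which counts as a hit.

The next question is what the climb costs. A convention comes before the figure: what follows is electronic energy at B3LYP-D3(BJ)/def2-TZVP on geometries from B3LYP-D3(BJ)/def2-SVP in the gas phase wherever nothing else is named, with each barrier counted from the complex of the two partners. The calculation finds a 17.7 kcal/mol barrier in electronic energy above the complex of the two partners at B3LYP-D3(BJ)/def2-TZVP//B3LYP-D3(BJ)/def2-SVP in the gas phase. As for that height, the blind forecast of 20.5 kcal/mol for the barrier in electronic energy above the complex of the two partners at B3LYP-D3(BJ)/def2-TZVP//B3LYP-D3(BJ)/def2-SVP in the gas phase was 2.8 kcal/mol too high. Across the whole step the computed path has a reaction energy in electronic energy between the minima at the two ends of the path at B3LYP-D3(BJ)/def2-TZVP//B3LYP-D3(BJ)/def2-SVP in the gas phase that comes to -17.4 kcal/mol.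

What remains is the place of the saddle point along the path, which is read from bond orders. One definition is needed: by bond order is meant the Wiberg bond order in the IAO basis, by charge the IAO charge, at B3LYP-D3(BJ)/def2-SVP. The two new contacts carry a bond order of 0.36 for N3-C6 at the transition state and a bond order of 0.30 for N7-C1. Within the azide there is a bond order of 1.39 for N3-N8 and a bond order of 2.16 for N8-N7, and the alkene keeps a bond order of 1.52 for C6-C1. Set against the product values, the two forming bonds have made 34% of their change in bond order on average. Regarding the character of the transition state, the blind forecast that the transition state would be central does not hold: the saddle point is early. For steps much like this one the more reliable ωB97M-V/def2-TZVP puts the reaction energy about 10 kcal/mol lower than B3LYP-D3(BJ)/def2-TZVP does, which would make it about -27 kcal/mol for this step.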